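Look at the board with us: `Clc1ccc(/[N:3]=[CH:9]/[CH:8]=[CH:6]\[CH3:5])cc1>>Clc1ccc([NH:3]/[CH:9]=[CH:8]\[CH:6]=[CH2:5])cc1`. At first sight the forecaster thought that H5 would have to bridge C5 and N3 across the chain. It reasoned that the drawn chain should allow this, with the methyl group and the nitrogen on the same side. As drawn, from left to right, this step is a [1,5] sigmatropic shift of hydrogen from a methyl group, cis to the imine carbon and facing the lone pair of nitrogen, to the nitrogen of a 1-azadiene, giving a dienamine.

Let us read the drawing together before we go on. C5 is the methyl carbon and carries H5. Walking along the chain from there we meet C6, C8 and C9, and then N3, which also carries the benzene ring with its chlorine. H5-C5 breaks and H5-N3 forms. In the same step C5-C6 rises to a double bond, C8-C9 rises to a double bond, C6-C8 drops to a single bond and C9-N3 drops to a single bond.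

Now we follow the forecaster's reasoning toward a barrier. It reasoned that H5-C5 would have to stretch a long way before H5-N3 had grown in, and that this should make such a shift slow. The forecaster argued that the electronegative nitrogen and its lone pair should accept a hydrogen arriving with some protic character. The forecaster reasoned that this should bring the barrier down relative to an all-carbon chain. The aryl ring on N3 was thought to stabilise the transition state further by spreading anionic character at nitrogen. The forecaster judged that the reaction should be close to thermoneutral and perhaps mildly uphill. It concluded that the transition state should then be central, with H5 sitting nearly symmetrically between C5 and N3. The forecaster concluded with one figure for the barrier and one length each for H5-C5 and H5-N3.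

Now to the calculation, and we take the geometry of the moving hydrogen ahead of any energy. How far has H5 gone from the methyl carbon by the top of the path? The calculation begins with H5-C5 measuring 1.10 Å at the reactant end of the path. The optimised transition state has H5-C5 measuring 1.39 Å at the transition state. The forecast of 1.38 Å for H5-C5 proved 0.01 Å too short, which counts as a hit.

And what does the receiving end look like? Here we write down H5-N3 measuring 1.02 Å at the product end of the path. Beside it on the board goes H5-N3 measuring 1.34 Å at the transition state. The forecast of 1.32 Å for H5-N3 proved 0.02 Å too short, which counts as a hit.

Which motion carries the molecule across the top? The saddle point has a single imaginary frequency of 1842i cm-1. Of the stretching of the two forming and breaking bonds in the imaginary mode, H5-N3 makes up 53%. The path has a single stage.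

How much does it cost to get there? Before we write any energy on the board, we fix what our energies mean. The level is M06-2X/def2-TZVP//B3LYP-D3(BJ)/def2-SVP in the gas phase, the energies are given in enthalpy and a barrier is counted from the minimum at the reactant end of the path, unless something else is named. For the step as a whole we note a reaction energy of 1.3 kcal/mol between the minima at the two ends of the path, in enthalpy at M06-2X/def2-TZVP//B3LYP-D3(BJ)/def2-SVP in the gas phase. For the climb the calculation gives a barrier of 25.0 kcal/mol above the minimum at the reactant end of the path, in enthalpy at M06-2X/def2-TZVP//B3LYP-D3(BJ)/def2-SVP in the gas phase. The blind forecast of 32.0 kcal/mol for the barrier in enthalpy above the minimum at the reactant end of the path at M06-2X/def2-TZVP//B3LYP-D3(BJ)/def2-SVP in the gas phase proved 7.0 kcal/mol too high.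

We turn from lengths and energies to bond orders and charges, and we begin by saying what those words mean here. The bond orders are of Wiberg's kind, in the IAO basis and the charges are IAO charges, at B3LYP-D3(BJ)/def2-SVP. Around the moving hydrogen we find H5-N3 with a bond order of 0.43 at the transition state and H5-C5 with a bond order of 0.45. Now the chain, which we walked along at the start. Its outer carbon bond and its inner partner give C5-C6 with a bond order of 1.36 at the transition state and C8-C9 with a bond order of 1.36. The other two chain bonds stand at C6-C8 with a bond order of 1.47 and C9-N3 with a bond order of 1.49.

What about the charges? We keep each atom beside its own value at the reactant end. On the travelling atom we write a charge of 0.16 e on H5 at the reactant end of the path and a charge of 0.21 e on H5 at the transition state. For the methyl carbon the board carries a charge of -0.39 e on C5 at the reactant end of the path and a charge of -0.45 e on C5 at the transition state. For the nitrogen we have a charge of -0.27 e on N3 at the reactant end of the path and a charge of -0.24 e on N3 at the transition state.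

One question is left on the board: how far has each of the two bonds to the moving hydrogen come at the saddle point? H5-N3 stands at 49% of its change in bond order. Its partner answers in the same terms: H5-C5 stands at 52% of its change in bond order. Over the pair, on average the two forming and breaking bonds stand at 50% of their change in bond order. The blind forecast that the transition state would be central holds: this is a central transition state.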